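What exactly changes between the two sides of this step, atom by atom?

Start with the groups at the reacting atoms in the drawing: `C=C[CH:9]=[C:2]=O.CCO[CH:6]=[CH2:8]>>C=C[C@H:9]1[C:2](=O)[CH2:8][C@@H:6]1OCC`. On the left, C9 carries a vinyl group and one hydrogen, and C2 next to it carries the oxygen of the ketene, with a double bond on each side of C2. In the other molecule, ethyl vinyl ether, C6 carries an ethoxy group and one hydrogen, and C8 is a methylene end, joined to C6 by a double bond.

The step drawn here, read from left to right, is a [2+2] cycloaddition of a ketene with an alkene to a cyclobutanone.

On the right stands one molecule, in which C9, C2, C8 and C6 make up a four-membered ring. Two bonds form: C9-C6 and C2-C8. No bond between these atoms breaks. C9-C2 drops to a single bond, and C8-C6 drops to a single bond. C2 is now the ketone carbon of the ring, bonded to C9 and C8. The ethoxy-bearing C6 and the vinyl-bearing C9 are ring neighbours, and both are stereocentres, with the configuration given in the drawing of the product. C8 is a ring methylene between C2 and C6.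

One set of geometries, optimised at B3LYP-D3(BJ)/def2-SVP, serves both levels; the energies are electronic, in the gas phase; each reaction energy is taken between the separate, relaxed molecules of the two sides. For this step the calculation gives a reaction energy of -20.8 kcal/mol at B3LYP-D3(BJ)/def2-SVP and of -14.7 kcal/mol at B3LYP-D3(BJ)/def2-TZVP: the reaction energy shifts by +6.1 kcal/mol. Over 85 counted steps of this class, shifts run from +5.6 kcal/mol to +7.1 kcal/mol in eight cases of ten, with a median of +6.3 kcal/mol; this step, one of those counted, lies inside that span. For a further step of this class, the estimate of the reaction energy at B3LYP-D3(BJ)/def2-TZVP is the value at B3LYP-D3(BJ)/def2-SVP plus 6.3 kcal/mol, give or take 0.8 kcal/mol, as far as that span reaches from the median; it is the shift's spread that the margin measures: how near either level comes to the true value is another matter. Worked on this step, -20.8 kcal/mol plus 6.3 kcal/mol makes -14.5 kcal/mol; at B3LYP-D3(BJ)/def2-TZVP the calculation gives -14.7 kcal/mol, 0.2 kcal/mol away, inside the margin. For steps of this kind the more reliable ωB97M-V/def2-TZVP puts the reaction energy about 7 kcal/mol lower than B3LYP-D3(BJ)/def2-TZVP does, which would make it about -22 kcal/mol for this step.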